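Question: which bonds change in `Clc1cccc(/[CH:4]=[CH:1]\[CH2:5][N:6]=[N+:9]=[N-:7])c1>>Clc1cccc([C@@H:4]([N:7]=[N+:9]=[N-:6])[CH:1]=[CH2:5])c1`, how far has each come at the transition state, and how high does the path climb?

Answer: N7-C4 has to form and N6-C5 has to break. As drawn, from left to right, this step is a [3,3]-sigmatropic shift of an allylic azide (Winstein rearrangement). The drawn structures show two further changes: C5-C1 rises to a double bond and C1-C4 drops to a single bond. In the reactant, C5 is a methylene carbon bearing N6, and C4 carries a hydrogen and the chlorophenyl ring, with the chlorine meta to the chain. N6, N9 and N7 make up the azide chain, with N9 in the middle. In the product, C4 carries N7, and C5 is the methylene end of the double bond to C1.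

How far apart are the reacting atoms at the saddle point? The optimised structure has N7-C4 at 2.16 Å and N6-C5 at 2.17 Å at the transition state. The two ends of the path have an N6-C5 distance of 1.48 Å at the reactant end of the path and an N7-C4 distance of 1.49 Å at the product end of the path.

For the comparison of the two bonds, the charges are IAO charges and the bond orders are of Wiberg's kind, in the IAO basis, at B3LYP-D3(BJ)/def2-SVP. Which of them has changed further? The saddle point has a bond order of 0.33 for N7-C4 at the transition state and a bond order of 0.32 for N6-C5. N7-C4 stands at 35% of its change in bond order, and N6-C5 stands at 66% of its change in bond order. As for the sequence, along the path N7-C4 lags behind N6-C5. The allyl carbons at this point show a bond order of 1.51 for C5-C1 at the transition state and a bond order of 1.41 for C1-C4. Along the azide chain there stand a bond order of 1.89 for N7-N9 and a bond order of 1.92 for N9-N6.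

Where between reactant and product does this point lie? On average the two forming and breaking bonds stand at 51% of their change in bond order, and the transition state is central. The calculation adds a synchronicity of 0.69 at the transition state, and the path has a single stage.

What happens to the charges on the two atoms that meet? N7 carries -0.19 e on N7 at the reactant end of the path and then -0.32 e on N7 at the transition state. C4 carries -0.14 e on C4 at the reactant end of the path and then -0.03 e on C4 at the transition state.

How high is the climb? Unless the sentence names something else, read every energy as electronic energy at ωB97M-V/def2-TZVP on geometries from B3LYP-D3(BJ)/def2-SVP in the gas phase and every barrier as measured from the minimum at the reactant end of the path. The calculation gives a 28.5 kcal/mol barrier above the minimum at the reactant end of the path, in electronic energy at ωB97M-V/def2-TZVP//B3LYP-D3(BJ)/def2-SVP in the gas phase.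

Where does the step end? The path closes with a reaction energy of 2.0 kcal/mol between the minima at the two ends of the path, in electronic energy at ωB97M-V/def2-TZVP//B3LYP-D3(BJ)/def2-SVP in the gas phase.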